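The bonds to be made in `O=c1o[cH:8][cH:2][cH:5][c:4]1Cl.O=[N+]([O-])c1ccc([C:7]#[CH:1])cc1>>O=C1O[C@@H:8]2[CH:2]=[CH:5][C@@:4]1(Cl)[C:7](c1ccc([N+](=O)[O-])cc1)=[CH:1]2` are C4-C7 and C8-C1. The step drawn here, read from left to right, is a Diels-Alder reaction of a 2-pyrone with an alkyne. Nothing is drawn as broken.

Which atoms of the pyrone take part? Its six-membered ring holds the ring oxygen, the carbonyl carbon and the four carbons C4, C5, C2 and C8 in a row. C8 carries a hydrogen and is bonded to the ring oxygen. C4 carries the chlorine and is bonded to the carbonyl carbon. C5 and C2 each carry one hydrogen.

What does the alkyne bring? Its two carbons are C7 and C1. C7 carries a benzene ring with a nitro group in the para position, and C1 is the terminal carbon with one hydrogen.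

Which end goes to which? The chlorine-bearing C4 bonds to the aryl-bearing C7, and C8 bonds to the terminal C1. In the product, C4 has four carbon-or-chlorine neighbours: the chlorine, the carbonyl carbon, C5 and C7. C8 has its hydrogen, the ring oxygen, C2 and C1. A new ring of six carbons closes through C4, C7, C1, C8, C2 and C5, and the carbonyl carbon and the ring oxygen form a bridge between C4 and C8.

What becomes of the bonds between these atoms? C4-C5 and C2-C8 each drop to a single bond, and C5-C2 rises to a double bond. C7-C1 is a triple bond in the alkyne and a double bond in the product.

Barriers are heights above the separated molecules; nothing was optimised in a solvent model: the gas-phase geometries are kept, and the energy in such a model is computed on them as they are; barriers are told in electronic energy, at B3LYP-D3(BJ)/def2-SVP. From the gas phase to a conductor-like polarizable continuum model of acetonitrile this step's barrier goes from 12.3 kcal/mol to 12.7 kcal/mol: the change of medium shifts the barrier by +0.4 kcal/mol. With 389 steps of this class counted, the shift of the barrier has +1.3 kcal/mol as its median and +0.4 kcal/mol to +2.2 kcal/mol as the span of eight in ten; this step, itself counted, lies at the lower edge of that span. When a further step of the class is taken up, the class's rule gives that step's barrier in the conductor-like model of acetonitrile as the one in the gas phase plus 1.3 kcal/mol, in most cases within 0.9 kcal/mol, the farthest that the span runs from its median; no error of a continuum model is in that margin, only the spread of the shift; with 0.9 kcal/mol of margin on 1.3 kcal/mol, eight cases of ten share the sign of the shift, while its size runs from +0.4 kcal/mol to +2.2 kcal/mol. Taking this step as the case, 12.3 kcal/mol plus 1.3 kcal/mol is 13.6 kcal/mol; the barrier computed in the conductor-like model of acetonitrile is 12.7 kcal/mol, a distance of 0.9 kcal/mol, inside the margin; the barrier in the gas phase, left as it is, lies 0.4 kcal/mol from the value computed in the conductor-like model of acetonitrile: nearer than the rule's estimate.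

How often such an estimate holds was counted on some computed cases of the class; for further cases it may hold less often.

B3LYP-D3(BJ)/def2-SVP puts this step's gas-phase barrier too low: on the same geometries ωB97M-V/def2-TZVP gives 20.6 kcal/mol.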